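Does the barrier of this step change with the way it is calculated, and what should I allow for on a next step of the same kind?

Let us begin with what the drawing shows around the reacting atoms: `CC(C)(c1ccc(C#N)cc1)[CH:6]=[O+:1][BH3-:7]>>CC(C)(c1ccc(C#N)cc1)[CH2:6][O:1][BH2:7]`. As drawn, from left to right, this step is a hydride shift from boron to carbon in the Lewis adduct of a borane and a carbonyl compound.

Take the carbon end. C6 is the carbonyl carbon of an aldehyde: it bears one hydrogen of its own and is drawn with a double bond to O1. Its other neighbour is a carbon with no hydrogen on it, and that carbon carries two methyl groups and a benzene ring. The ring has six carbons, and a cyano group stands on it in the para position. The methyl groups, the ring and the cyano group keep all their bonds in this step.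

Now the other end. O1 is bonded to both C6 and B7 and is drawn with a formal plus charge. B7 has a formal minus charge and bears three hydrogens, one of which is the named H7. That hydrogen is the atom that changes partners. The B7-H7 bond breaks and the H7-C6 bond forms, so H7 passes from boron to the carbon on the far side of O1. C6-O1 drops to a single bond. O1 and B7 stay joined, drawn with a single bond on both sides.

New in the product is the H7-C6 bond: C6 now bears two hydrogens, B7 is left with two hydrogens, and the formal charges are gone.

Both barriers are electronic energies in the gas phase, counted from the reactant at its lowest located minimum, on geometries from B3LYP-D3(BJ)/def2-SVP. This step's barrier reads 13.1 kcal/mol at M06-2X/def2-TZVP and 13.2 kcal/mol at ωB97M-V/def2-TZVP, a move by +0.1 kcal/mol. Among the 120 steps of its class computed alike the median move is 0.0 kcal/mol; between -0.3 kcal/mol and +0.4 kcal/mol lie eight of ten: this step lies inside that span. A small median move, 0.0 kcal/mol: what counts on a next step of this class computed alike is the allowance, 0.4 kcal/mol around the barrier at M06-2X/def2-TZVP with the median added: it held in eight of ten or more of these steps. For this step the sum is 13.1 kcal/mol and the barrier at ωB97M-V/def2-TZVP 13.2 kcal/mol: 0.1 kcal/mol apart, within the allowance; with nothing added the two barriers lie 0.1 kcal/mol apart; this step is itself among the 120 steps counted.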